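The question: what happens, bond by bond, along the path of `COC(=O)C[N+:5](=[CH2:2])[O-:6].CC(=O)N[CH:4]=[CH2:9]>>COC(=O)C[N:5]1[CH2:2][C@@H:4](NC(C)=O)[CH2:9][O:6]1`, and how high is its barrier?

Two bonds have to be made, C2-C4 and O6-C9. As drawn, no bond has to break outright, but C2-N5 drops to a single bond and C4-C9 drops to a single bond. The structures show where these atoms stand. In `[CH2:2]=[N+:5]([O-:6])CC(=O)OC`, C2 is a methylene carbon doubly bonded to N5. N5 bears the formal positive charge, and O6, attached to N5, bears the formal negative charge. N5 also carries a methylene group that leads to the ester group. In `[CH2:9]=[CH:4]NC(C)=O`, C4 carries the acetamido group and C9 is the methylene end of the double bond. C2 joins C4 and O6 joins C9, so the acetamido group ends up on the ring carbon next to C2.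

As drawn, from left to right, this step is a 1,3-dipolar cycloaddition of a nitrone to an alkene.

The drawn product contains a ring of five atoms, in the sequence N5, C2, C4, C9, O6. The calculated transition state is the exo one, and its reacting atoms form a ring of five atoms. For the energies, unless something else is named, barriers are counted from the complex of the two partners and given in electronic energy, in the gas phase, at B3LYP-D3(BJ)/def2-SVP. For the bonds, the charges are IAO charges and the bond orders are of Wiberg's kind, in the IAO basis.

Now look at the distances C2-C4 and O6-C9: the point at 4% of the stretch of the path in which the bonds change has an electronic energy at B3LYP-D3(BJ)/def2-SVP in the gas phase of 5.3 kcal/mol above the complex of the two partners, with 2.69 Å for C2-C4 (bond order 0.06), 2.51 Å for O6-C9 (0.07).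

Where does the transition state lie? The transition state is reached at 51% of the stretch of the path in which the bonds change.

How high is it? The calculation puts the climb at a barrier of 16.5 kcal/mol in electronic energy above the complex of the two partners at B3LYP-D3(BJ)/def2-SVP in the gas phase. Right beside it stands a barrier of 19.3 kcal/mol in electronic energy above the complex of the two partners at ωB97M-V/def2-TZVP//B3LYP-D3(BJ)/def2-SVP in the gas phase.

How far have the two forming bonds come at that saddle point? The two forming bonds have made 42% of their change in bond order at the transition state, on average: by that measure (under 40% early, over 60% late) it is central; where it lies on the way, in per cent of the stretch, is another measure. The path has a single stage.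

The same two bonds, C2-C4 and O6-C9, are the ones to read again on the far side of the transition state: the point at 99% of the stretch of the path in which the bonds change has an electronic energy at B3LYP-D3(BJ)/def2-SVP in the gas phase of 12.9 kcal/mol below the complex of the two partners, with 1.63 Å for C2-C4 (bond order 0.92), 1.57 Å for O6-C9 (0.89). The path goes on beyond the point at 99% of that stretch: the energy there is still 8.1 kcal/mol above the minimum at the product end of the path. In the calculation the step has a -21.0 kcal/mol reaction energy in electronic energy between the minima at the two ends of the path at B3LYP-D3(BJ)/def2-SVP in the gas phase.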